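In `C[C:4](=[CH2:3])[CH:7]=[O:2]` the methyl group sits on C4, which is joined to the methylene end C3 and to the aldehyde carbon C7, itself doubly bonded to O2. In `C1C[CH:5]=[CH:8]O1` the double bond C8-C5 lies inside a five-membered ring, and C8 is the carbon next to the ring oxygen. On the way to `C[C:4]1=[CH:7][O:2][C@@H:5]2CCO[C@@H:8]2[CH2:3]1` two new bonds appear. C3-C8 forms and O2-C5 forms. C3-C4 drops to a single bond, C7-O2 drops to a single bond, C8-C5 drops to a single bond, and C4-C7 rises to a double bond. The reacting atoms form a ring of six atoms at the transition state, in the exo shape.

The forecaster reasoned that the enal and the enol ether make an inverse-demand pair. It reasoned that the methyl group on C4 enriches the diene, so the barrier should come out above that of the unsubstituted enal. For the reaction energy the forecaster argued that giving up a carbonyl pi bond should leave a smaller release than an all-carbon cycloaddition would give. The fused bicyclic skeleton was expected to take away some more.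

A convention comes before any energy: energies are given in electronic energy at ωB97M-V/def2-TZVP//B3LYP-D3(BJ)/def2-SVP in the gas phase, unless something else is named, and a barrier is counted from the separated molecules. On that footing the saddle point stands at a barrier of 28.8 kcal/mol in electronic energy above the separated molecules at ωB97M-V/def2-TZVP//B3LYP-D3(BJ)/def2-SVP in the gas phase. The blind forecast of 24.0 kcal/mol for the barrier in electronic energy above the separated molecules at ωB97M-V/def2-TZVP//B3LYP-D3(BJ)/def2-SVP in the gas phase lies 4.8 kcal/mol under the calculated value. The product side is reached with a -26.3 kcal/mol reaction energy in electronic energy between the separate, relaxed molecules of the two sides at ωB97M-V/def2-TZVP//B3LYP-D3(BJ)/def2-SVP in the gas phase. As for this second quantity, the blind forecast of -18.0 kcal/mol for the reaction energy in electronic energy between the separate, relaxed molecules of the two sides at ωB97M-V/def2-TZVP//B3LYP-D3(BJ)/def2-SVP in the gas phase lies 8.3 kcal/mol over the calculated value.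

The same saddle point carries other numbers once the kind of energy is changed. For the zero-point step, going from electronic energy to electronic energy with zero-point energy at B3LYP-D3(BJ)/def2-SVP in the gas phase raises the barrier, counted from the separated molecules, by 1.5 kcal/mol. For the thermal step, going from electronic energy to enthalpy at B3LYP-D3(BJ)/def2-SVP in the gas phase moves the barrier, counted from the separated molecules, by 0.6 kcal/mol, which counts as about the same. Then comes the thermal and entropic correction: going from electronic energy to free energy (harmonic, 1 atm) at B3LYP-D3(BJ)/def2-SVP in the gas phase raises the barrier, counted from the separated molecules, by 14.7 kcal/mol. The standard state used for dissolved species fixes the concentration at which each species is counted, a molar concentration in place of a reference gas pressure. With that state and the damped treatment of the low modes, the calculation yields a barrier of 41.8 kcal/mol in free energy (low modes after Grimme, 1 M) above the separated molecules at ωB97M-V/def2-TZVP//B3LYP-D3(BJ)/def2-SVP in the gas phase.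

There remains the starting point of the count. The two partners can meet in a complex, and from there the climb is a barrier of 30.8 kcal/mol in electronic energy above the complex of the two partners at ωB97M-V/def2-TZVP//B3LYP-D3(BJ)/def2-SVP in the gas phase.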